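The question: which bonds change in `c1cc([C:9]#[N+:3][CH-:1]/[CH:10]=[CH:4]\[CH3:6])ccn1>>c1cc(/[CH:9]=[N:3]/[CH:1]=[CH:10]\[CH:4]=[CH2:6])ccn1`, and how is the reaction energy of this step corrected from one kind of energy to the other? The bond H6-C9 has to form and the bond H6-C6 has to break. The step drawn here, read from left to right, is a [1,6] shift of hydrogen from a methyl group, cis to the dipole on the far carbon of the vinyl group, to the nitrile carbon of a C-vinyl nitrile ylide, giving a 2-azatriene. The reactant is an overall neutral molecule with separated formal charges: N3 bears the plus charge and C1 the minus charge. N3 is joined to C9 by a triple bond. C9 bears no hydrogen in the reactant, and its one substituent is a pyridine ring, attached through the ring carbon opposite the ring nitrogen. C6 is a methyl carbon, and H6 is one of its three hydrogens. The product carries no formal charges and has three double bonds along its chain. The former H6 stands on C9 in the product, and the triple bond from that carbon to N3 is drawn there as a double bond. C6 is a methylene end with two hydrogens. C6-C4 rises to a double bond, C10-C1 rises to a double bond, and C4-C10 drops to a single bond. Across C10-C1 the product is drawn with N3 and C4 cis, and across the double bond to N3 the pyridine ring and C1 are drawn trans. The class is one in which one molecule becomes another; both reaction energies are taken between the reactant and the product, each at its lowest located minimum, the reactant side's energy being taken off the product side's; everything here is at B3LYP-D3(BJ)/def2-SVP in the gas phase, the geometries and harmonic frequencies too; each species counts as an ideal gas at 1 atm, 298.15 K; what is called the entropy term is minus the temperature times the change of entropy: plus where entropy is lost, minus where it is gained. This step's reaction energy: -26.4 kcal/mol in electronic energy, -23.6 kcal/mol in free energy; the correction is +2.8 kcal/mol. This correction is made of +0.6 kcal/mol in zero-point energy and thermal enthalpy and +2.2 kcal/mol in the entropy term. Leaving the class aside and counting all 17,607 computed steps in which one molecule becomes another, none larger than 26 non-hydrogen atoms, the corrections centre on a median of +0.1 kcal/mol, with four in five between -1.6 kcal/mol and +3.1 kcal/mol; a step of an unknown class can go by the rule by the count of molecules: its electronic reaction energy alone, with a margin of 3.0 kcal/mol. Narrowed to this class (166 counted steps) the median correction is +2.2 kcal/mol and four in five fall between +1.3 kcal/mol and +3.2 kcal/mol; this step's own correction lies inside that range. For a further step of the class: add 2.2 kcal/mol to its electronic reaction energy to obtain the one in free energy; margin 1.0 kcal/mol, and at least four in five of the counted corrections lie that near the median; both margins are on the correction between the two kinds of energy, neither on the level's own error. This step by the count of molecules: -26.4 kcal/mol unchanged, against -23.6 kcal/mol from the calculation, a gap of 2.8 kcal/mol, inside the count's margin of 3.0 kcal/mol. With the class known, -26.4 kcal/mol plus 2.2 kcal/mol comes to -24.2 kcal/mol, which leaves 0.6 kcal/mol to the computed -23.6 kcal/mol, inside the class's margin of 1.0 kcal/mol; on this step the class's rule is the closer of the two.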